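`CN(C)C(=O)[C:8]#[N+:2][S-:9].CC(C)(C)[C:3]#[CH:4]`

C8-C3 and S9-C4 are the two bonds you have to make in this reaction: `CN(C)C(=O)[C:8]#[N+:2][S-:9].CC(C)(C)[C:3]#[CH:4]>>CN(C)C(=O)[c:8]1[n:2][s:9][cH:4][c:3]1C(C)(C)C`. The step drawn here, read from left to right, is a 1,3-dipolar cycloaddition of a nitrile sulfide to an alkyne.

What are you looking at on the left? One molecule is a nitrile sulfide, a chain of C8, N2 and S9 with a triple bond between C8 and N2, a formal plus on N2 and a formal minus on S9. Its partner is a terminal alkyne, with the triple bond between C3 and C4. And on the right? You have one molecule, an isothiazole: a five-membered ring of C8, N2, S9, C4 and C3, drawn with no formal charges.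

Which bonds are new? C8-C3 forms, joining the carbon end of the nitrile sulfide to the inner alkyne carbon, and S9-C4 forms, joining the sulfur to the terminal alkyne carbon. Which are gone? No pair of atoms bonded on the left comes apart; C8-N2 and C3-C4, drawn triple on the left, stand as ring bonds on the right. And what sits at the reacting atoms? C8 carries the dimethylamide group, C3 the tert-butyl group and C4 its hydrogen, while S9 is the unsubstituted end of the chain.

In this class two molecules become one; the geometries, the harmonic frequencies and the energies all come from one level, B3LYP-D3(BJ)/def2-SVP in the gas phase; each reaction energy is the difference between the separate, relaxed molecules of the two sides: what the product side has, less what the reactant side has; free energies are for ideal gases at 298.15 K, each species at 1 atm. This step's reaction energy is -80.7 kcal/mol in electronic energy and -62.4 kcal/mol in free energy: a correction of +18.3 kcal/mol. Two molecules end as one, so free motion has turned into vibration: the entropy term alone comes to +15.2 kcal/mol; the rest of the correction, +3.1 kcal/mol, is zero-point energy and thermal enthalpy. Over all 22,021 computed steps in which two molecules become one, whatever their class, none larger than 28 non-hydrogen atoms, the middle one of the corrections is +18.1 kcal/mol; four in five stay between +16.1 kcal/mol and +19.7 kcal/mol; for a similar step of a class not counted here: add 18.1 kcal/mol to its electronic reaction energy; margin 2.0 kcal/mol. The margin is too narrow for some kinds of joining, though, whose correction is only about 15 kcal/mol. Counting this class alone, 396 steps give a median correction of +17.4 kcal/mol, four in five between +15.9 kcal/mol and +19.4 kcal/mol; this step's own correction lies inside that range. With the class known, add 17.4 kcal/mol to a further step's electronic reaction energy to get the one in free energy, with a margin of 2.0 kcal/mol, as far as that range reaches from the median; it is the correction's spread that the margin measures: how accurate the reaction energy is at this level is another matter. For this step the count of molecules alone leads to -62.6 kcal/mol, the calculation to -62.4 kcal/mol: a gap of 0.2 kcal/mol, inside the count's margin of 2.0 kcal/mol. The class's rule yields -80.7 kcal/mol plus 17.4 kcal/mol, that is -63.3 kcal/mol, and leaves 0.9 kcal/mol to the computed -62.4 kcal/mol: inside the class's margin of 2.0 kcal/mol; on this step the rule by the count of molecules is the closer of the two.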